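What barrier does this step have in two kinds of calculation, and what do I allow for on a next step of its class?

Start with what sits on the reacting atoms in `COC(=O)[N-:5]/[N+:2](C)=[N:9]/C.C1[CH:6]=[CH:3]1>>COC(=O)[N:5]1[N:2](C)[N:9](C)[C@H:6]2C[C@@H:3]12`. As drawn, from left to right, this step is a 1,3-dipolar cycloaddition of an azimine to an alkene. The azimine `C/[N:9]=[N+:2](\C)[N-:5]C(=O)OC` is an open chain of three nitrogen atoms, N5, N2 and N9. At one end of the chain, N5 bears a methoxycarbonyl group, and the drawing gives it a formal negative charge. In the middle, N2 bears a methyl group and a formal positive charge. At the other end, N9 bears a methyl group too, and a double bond joins it to N2.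

The alkene `[CH:3]1=[CH:6]C1` is cyclopropene, a three-membered ring of carbon atoms. Its reacting atoms, C6 and C3, are joined by the double bond, and each carries one hydrogen. The third ring atom, a methylene carbon, is bonded to both of them. Neither alkene carbon has a substituent outside the ring.

Now the bonds. Two bonds form: N9-C6 joins one end of the nitrogen chain to one alkene carbon, and N5-C3 joins the other end to the other alkene carbon. N9-N2 drops to a single bond, and C6-C3 drops to a single bond. At the transition state the reacting atoms form a ring of five atoms, and this transition state is the endo one.

The product `COC(=O)[N:5]1[C@@H:3]2C[C@@H:6]2[N:9](C)[N:2]1C` has a new five-membered ring of three nitrogen and two carbon atoms, and that ring shares C6-C3 with the three-membered ring. N5 bears the methoxycarbonyl group, N2 and N9 bear their methyl groups, and C6 and C3 each bear a nitrogen atom and a hydrogen. No atom in it carries a formal charge.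

On geometries from B3LYP-D3(BJ)/def2-SVP throughout: electronic energies in the gas phase, with barriers from the complex of the two partners. At B3LYP-D3(BJ)/def2-SVP the saddle point lies 1.1 kcal/mol below the separated molecules and above the complex to which they first bind, 7.0 kcal/mol below them: the barriers here count from that complex. One caution: in a basis of this size each partner borrows the other's basis functions once the two are close, which lowers the complex and the transition state by a few kcal/mol against the separated molecules (basis-set superposition). At B3LYP-D3(BJ)/def2-SVP this step's barrier is 5.9 kcal/mol, at B3LYP-D3(BJ)/def2-TZVP 8.1 kcal/mol: a move by +2.2 kcal/mol. The class's own record, 186 steps computed alike: a median move of +2.9 kcal/mol, eight of ten from +2.0 kcal/mol to +3.9 kcal/mol: this step lies inside that span. The barrier at B3LYP-D3(BJ)/def2-SVP with the class's median added came within 1.0 kcal/mol of the barrier at B3LYP-D3(BJ)/def2-TZVP in eight of ten or more of these steps: allow for as much on a next step of the class. This step's own sum, 8.8 kcal/mol, misses its barrier at B3LYP-D3(BJ)/def2-TZVP by 0.7 kcal/mol: within the allowance; taken as it is, the barrier at B3LYP-D3(BJ)/def2-SVP misses that at B3LYP-D3(BJ)/def2-TZVP by 2.2 kcal/mol; this step is one of the 186 steps counted.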